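Which bonds change in `F[C:4]([CH2:8][CH2:6][CH:3]=[CH2:1])=[CH2:7]>>F[C:4](=[CH2:8])[CH2:7][CH2:1][CH:3]=[CH2:6]`, and what sits at the reacting atoms?

C1-C7 has to be made and C6-C8 has to be broken. The step drawn here, read from left to right, is a Cope rearrangement.

Look at the left-hand molecule. It is an open chain of six carbons, running C7, C4, C8, C6, C3, C1, with a double bond at each end of the chain: C4-C7 is one and C1-C3 is the other. Between these double bonds stand two methylene carbons, C8 and C6, joined by the single bond C6-C8. C7 and C1 are methylene ends, each bearing two hydrogens. C3 bears one hydrogen. C4 bears fluorine and no hydrogen, and fluorine is the one substituent on the chain: every other carbon carries hydrogen alone.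

Now the changes. C1-C7 forms between the two ends of the chain, and C6-C8 breaks in its middle. C3-C6 rises to a double bond, and C8-C4 rises to a double bond. C1-C3 drops to a single bond, and C4-C7 drops to a single bond. The bond between C4 and fluorine stays off that list. At the saddle point the reacting atoms form a ring of six atoms, a chair, with C1, C3, C6, C8, C4 and C7 in that order around it.

What is new in the product is the single bond C1-C7, now the middle of an open chain whose methylene ends are C8 and C6; C4 keeps its fluorine and now bears the double bond to C8. Drawn without labels, reactant and product are one and the same molecule.

The geometries come from B3LYP-D3(BJ)/def2-SVP; the barriers, electronic energies in the gas phase, count from the reactant at its lowest located minimum. 33.4 kcal/mol at B3LYP-D3(BJ)/def2-SVP, 33.2 kcal/mol at B3LYP-D3(BJ)/def2-TZVP: this step's barrier moves by -0.2 kcal/mol between the two. Of its class 506 steps are computed alike: for them that move has a median of -0.3 kcal/mol, and eight of ten lie between -1.0 kcal/mol and +0.7 kcal/mol: this step lies inside that span. Between B3LYP-D3(BJ)/def2-SVP and B3LYP-D3(BJ)/def2-TZVP the class's median move is small, -0.3 kcal/mol: on a next step of this class computed alike it is the allowance that counts: 1.0 kcal/mol around the barrier at B3LYP-D3(BJ)/def2-SVP with the median added, as in eight of ten or more of these steps. For this step too the sum came within the allowance: 33.1 kcal/mol, 0.1 kcal/mol from its barrier at B3LYP-D3(BJ)/def2-TZVP.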